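Two new bonds have to be made in `O=[C:3]=[C:1](Cl)Cl.CC(=O)[C:5]#[CH:2]>>CC(=O)[C:5]1=[CH:2][C:3](=O)[C:1]1(Cl)Cl`: C1-C5 and C3-C2. No drawn bond breaks outright. C1-C3 drops to a single bond, and C2-C5, drawn triple in the alkyne, is drawn double in the product. C1 is the ketene carbon that carries both chlorines, and C3 is the ketene carbon that carries the oxygen. C5 is the alkyne carbon that bears the acetyl group, and C2 is the alkyne carbon that bears hydrogen. Each partner brings two carbon atoms, so the product holds a four-membered ring. The step drawn here, read from left to right, is a [2+2] cycloaddition of a ketene with an alkyne to a cyclobutenone.

The step passes a saddle point. How high is it? From where is that height counted? And how far does the number move when the level of theory or the medium changes while the structures stay put? Unless the sentence names something else, read every energy as electronic energy at ωB97M-V/def2-TZVP on geometries from B3LYP-D3(BJ)/def2-SVP in the gas phase and every barrier as measured from the separated molecules. On that footing, the calculation finds a 19.5 kcal/mol barrier at ωB97M-V/def2-TZVP//B3LYP-D3(BJ)/def2-SVP in the gas phase, in electronic energy, above the separated molecules.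

Two partners offer two starting points: the separated molecules, or the complex that they form at the reactant end of the path. The same saddle point, counted from that complex, carries a 22.0 kcal/mol barrier at ωB97M-V/def2-TZVP//B3LYP-D3(BJ)/def2-SVP in the gas phase, in electronic energy, above the complex of the two partners. The gap between the two starting points can also be read at the level of the geometries. There, counted from the complex of the two partners the barrier in electronic energy at B3LYP-D3(BJ)/def2-SVP in the gas phase is 4.6 kcal/mol higher than counted from the separated molecules. One caution: in a basis of this size each partner borrows the other's basis functions once the two are close, which lowers the complex and the transition state by a few kcal/mol against the separated molecules (basis-set superposition).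

Now the level of theory, with the structures held fixed. What does each level make of the climb? Here, one set of structures, the saddle point and the minima on both sides as optimised at B3LYP-D3(BJ)/def2-SVP, gives a barrier in electronic energy above the separated molecules in the gas phase of 12.2 kcal/mol at B3LYP-D3(BJ)/def2-SVP, 10.4 kcal/mol at B3LYP-D3(BJ)/6-31G(d), 19.6 kcal/mol at M06-2X/def2-TZVP, 11.8 kcal/mol at PBE0-D3(BJ)/def2-TZVP and 19.5 kcal/mol at ωB97M-V/def2-TZVP. Take the level of the geometries as the reference: from B3LYP-D3(BJ)/def2-SVP to B3LYP-D3(BJ)/6-31G(d)//B3LYP-D3(BJ)/def2-SVP the barrier, counted from the separated molecules, falls by 1.8 kcal/mol; both barriers are in electronic energy in the gas phase. Next, from B3LYP-D3(BJ)/def2-SVP to M06-2X/def2-TZVP//B3LYP-D3(BJ)/def2-SVP the barrier, counted from the separated molecules, rises by 7.4 kcal/mol; both barriers are in electronic energy in the gas phase. In the third comparison, from B3LYP-D3(BJ)/def2-SVP to PBE0-D3(BJ)/def2-TZVP//B3LYP-D3(BJ)/def2-SVP the barrier, counted from the separated molecules, moves by 0.4 kcal/mol: the two values count as about the same; both barriers are in electronic energy in the gas phase.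

Last comes the medium. What does a continuum around the structures do to the count? For toluene, at B3LYP-D3(BJ)/def2-SVP, in electronic energy, a conductor-like polarizable continuum model of toluene in place of the gas phase moves the barrier, counted from the separated molecules, by 0.6 kcal/mol: the two values count as about the same. With the second model, at B3LYP-D3(BJ)/def2-SVP, in electronic energy, the SMD (solvation model based on density) continuum model of toluene in place of the gas phase lowers the barrier, counted from the separated molecules, by 1.8 kcal/mol. For acetonitrile, at B3LYP-D3(BJ)/def2-SVP, in electronic energy, a conductor-like polarizable continuum model of acetonitrile in place of the gas phase lowers the barrier, counted from the separated molecules, by 1.1 kcal/mol. With the other model, at B3LYP-D3(BJ)/def2-SVP, in electronic energy, the SMD (solvation model based on density) continuum model of acetonitrile in place of the gas phase lowers the barrier, counted from the separated molecules, by 2.9 kcal/mol.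

The step closes with a reaction energy of -53.1 kcal/mol at ωB97M-V/def2-TZVP//B3LYP-D3(BJ)/def2-SVP in the gas phase, in electronic energy, between the minima at the two ends of the path. The geometry level returns a reaction energy of -54.5 kcal/mol at B3LYP-D3(BJ)/def2-SVP in the gas phase, in electronic energy, between the minima at the two ends of the path.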